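I start with what is drawn. The diene is `F/[CH:9]=[CH:6]/[CH:7]=[CH2:5]`. C9 carries the fluorine and C5 is a bare methylene end. C6 and C7 are the inner carbons. The partner is `O=C[C:1](Br)=[CH2:8]`. C1 holds both the bromine and the aldehyde group. C8 is again a plain methylene.

Now I join them. C5-C8 forms. C9-C1 forms. C7-C6 rises to a double bond. C5-C7 drops to a single bond, C6-C9 drops to a single bond, and C8-C1 drops to a single bond. The result is `O=C[C@]1(Br)CCC=C[C@@H]1F`, a cyclohexene. Its quaternary carbon, with bromine and aldehyde, stands next to the carbon that bears fluorine. The reacting atoms form a ring of six at the transition state, endo and s-cis.

How high is the climb? The forecaster reasoned that the aldehyde group makes the alkene partner electron-poor. It thought that this should help the addition. The forecaster judged the fluorine a weak net donor to the diene. The forecaster argued that the fluorinated end has to meet the most substituted carbon of the partner, and it expected repulsion there to add to the cost. The bromine was expected to hinder as well. The barrier should therefore lie somewhat above that of a plain diene with an unsubstituted enal.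

What comes back at the end? The forecaster reasoned that trading two pi bonds for two sigma bonds should release plenty of energy. It thought that the lost conjugation of the aldehyde would take some of this back, and that the packed neighbouring carbons would take back some further part.

I need a convention now: what follows is electronic energy at ωB97M-V/def2-TZVP on geometries from B3LYP-D3(BJ)/def2-SVP in the gas phase wherever nothing else is named, with each barrier counted from the separated molecules. At this saddle point I get a 15.2 kcal/mol barrier in electronic energy above the separated molecules at ωB97M-V/def2-TZVP//B3LYP-D3(BJ)/def2-SVP in the gas phase. The blind forecast of 21.0 kcal/mol for the barrier in electronic energy above the separated molecules at ωB97M-V/def2-TZVP//B3LYP-D3(BJ)/def2-SVP in the gas phase was 5.8 kcal/mol too high. The product side follows, with a reaction energy in electronic energy between the separate, relaxed molecules of the two sides at ωB97M-V/def2-TZVP//B3LYP-D3(BJ)/def2-SVP in the gas phase that comes to -48.2 kcal/mol. On the energy of the whole step, the blind forecast of -30.0 kcal/mol for the reaction energy in electronic energy between the separate, relaxed molecules of the two sides at ωB97M-V/def2-TZVP//B3LYP-D3(BJ)/def2-SVP in the gas phase was 18.2 kcal/mol too high.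

I keep the geometries and change the level. The barrier in electronic energy above the separated molecules in the gas phase, always with the saddle point and the minima on both sides as optimised at B3LYP-D3(BJ)/def2-SVP, comes to 7.1 kcal/mol at B3LYP-D3(BJ)/def2-SVP, 11.4 kcal/mol at B3LYP-D3(BJ)/def2-TZVP, 10.4 kcal/mol at M06-2X/6-31G(d) and 15.2 kcal/mol at ωB97M-V/def2-TZVP. I take the shifts one at a time. Set against B3LYP-D3(BJ)/def2-SVP, B3LYP-D3(BJ)/def2-TZVP//B3LYP-D3(BJ)/def2-SVP raises the barrier, counted from the separated molecules, by 4.3 kcal/mol, both in electronic energy in the gas phase. Set against B3LYP-D3(BJ)/def2-SVP, M06-2X/6-31G(d)//B3LYP-D3(BJ)/def2-SVP raises the barrier, counted from the separated molecules, by 3.3 kcal/mol, both in electronic energy in the gas phase.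

The medium is what remains. Going from the gas phase to a conductor-like polarizable continuum model of toluene at B3LYP-D3(BJ)/def2-SVP, in electronic energy, moves the barrier, counted from the separated molecules, by 0.5 kcal/mol, which counts as about the same. Going from the gas phase to the SMD (solvation model based on density) continuum model of toluene at B3LYP-D3(BJ)/def2-SVP, in electronic energy, moves the barrier, counted from the separated molecules, by 0.0 kcal/mol, which counts as about the same. For acetonitrile I check both models too. Going from the gas phase to a conductor-like polarizable continuum model of acetonitrile at B3LYP-D3(BJ)/def2-SVP, in electronic energy, moves the barrier, counted from the separated molecules, by 1.0 kcal/mol, which counts as about the same. Going from the gas phase to the SMD (solvation model based on density) continuum model of acetonitrile at B3LYP-D3(BJ)/def2-SVP, in electronic energy, moves the barrier, counted from the separated molecules, by 0.3 kcal/mol, which counts as about the same.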